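`FC(F)(F)[c:7]1[n:9][n:5][n:1](C2OCCO2)[n:8]1`

Study note to self, one tetrazole. Reading the groups off the drawing: a trifluoromethyl group sits on C7, the only ring carbon, and a dioxolane ring sits on N1, attached through the carbon between its two oxygens. The step as drawn: `FC(F)(F)[c:7]1[n:9][n:5][n:1](C2OCCO2)[n:8]1>>FC(F)(F)[C:7]#[N+:8][N-:1]C1OCCO1.[N:9]#[N:5]`. As drawn, from left to right, this step is a loss of dinitrogen from a 2,5-disubstituted tetrazole to a nitrile imine.

The reactant has a five-membered ring of one carbon and four nitrogens. Going round it: C7, N9, N5, N1, N8, and back to C7. N1 is the one ring nitrogen with a substituent; N9, N5 and N8 bear nothing beyond their ring bonds. N8 is bonded to both substituted ring atoms, C7 and N1. N9 and N5 are bonded to each other and make up the other link from C7 to N1. The carbon attached to C7 carries three fluorines; the carbon attached to N1 carries two oxygens and one hydrogen. No bond inside either substituent changes, and the bonds attaching them to C7 and N1 stay in place.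

Two bonds break: C7-N9 and N1-N5. Those two cuts take N9 and N5 out of the ring as dinitrogen, a neutral molecule with a triple bond between N5 and N9. The other product, `FC(F)(F)[C:7]#[N+:8][N-:1]C1OCCO1`, is an open chain running from C7 through N8 to N1. C7 and N8 are joined by a triple bond, and C7 bears the trifluoromethyl group. N8 bears a formal positive charge. N1 bears a formal negative charge and the dioxolane ring.

Gas phase, electronic energies, barriers from the minimum at the reactant end of the path; the geometries come from B3LYP-D3(BJ)/def2-SVP. 49.6 kcal/mol at M06-2X/def2-TZVP, 49.9 kcal/mol at ωB97M-V/def2-TZVP: this step's barrier moves by +0.3 kcal/mol between the two. In its class, 40 steps computed alike, the same change comes to +1.3 kcal/mol in the median and to between +0.4 kcal/mol and +1.5 kcal/mol in eight of ten: this step lies under the lower end of that span. A next step of this class computed alike: its barrier at M06-2X/def2-TZVP plus the class's median, give or take 0.9 kcal/mol, is what to expect at ωB97M-V/def2-TZVP: it held in eight of ten or more of these steps. For this step the sum is 50.9 kcal/mol and the barrier at ωB97M-V/def2-TZVP 49.9 kcal/mol: 1.0 kcal/mol apart, outside the allowance.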